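Groups on the reacting atoms, as drawn in `N#CC[C@@H:6]1[CH:2]=[CH:3][O:8]1>>N#CC/[CH:6]=[CH:2]/[CH:3]=[O:8]`: C6 carries a cyanomethyl group and one hydrogen, C2 and C3 carry one hydrogen each, and O8 carries no substituent. The cyano group stands on the methylene carbon, one atom out from C6, and it appears unchanged on both sides of the arrow.

The reactant is a four-membered ring of three carbons and one oxygen, with one carbon-carbon double bond in the ring. Going round, the ring runs C6, C2, C3, O8 and back to C6. C2 and C3 are the double-bonded pair, so O8 is bonded to an alkene carbon, C3, on one side and to the saturated carbon C6 on the other. C6 is the one stereocentre as drawn. Neither side has a formal charge.

The product has no ring. It is an open chain: the cyanomethyl group on C6, C6 double-bonded to C2, C2 single-bonded to C3, and C3 double-bonded to O8 as an aldehyde. The double bond between C6 and C2 is drawn trans, with the cyanomethyl group and C3 on opposite sides of it. C6 is no longer a stereocentre. Both sides hold the same atoms, so this is an isomerisation, and each carbon keeps its hydrogens.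

Now the bonds, one at a time. O8-C6 breaks, and this opens the ring. C3-C2 drops to a single bond. C2-C6 rises to a double bond. O8-C3 rises to a double bond. The question for this step is how high the saddle point between these two structures stands.

Energies are electronic, at B3LYP-D3(BJ)/def2-SVP; the barrier is counted from the minimum at the reactant end of the path; each number in a solvent rests on single points at the gas-phase geometries and is set against the gas phase; 0.5 kcal/mol or less counts as about the same. The calculation finds a barrier of 24.9 kcal/mol in the gas phase for this ring opening. With the conductor-like model, acetonitrile lowers the barrier by 0.6 kcal/mol; toluene lowers it by 0.3 kcal/mol: the second counts as about the same as in the gas phase. With SMD, acetonitrile lowers the barrier by 0.5 kcal/mol; toluene lowers it by 0.2 kcal/mol: both count as about the same as in the gas phase. The conductor-like model and SMD lie within 0.5 kcal/mol of each other in the barrier, for each solvent. By charge is meant the IAO charge. The labelled atoms are the ring atoms C6, C2, C3 and O8 as drawn, and the bonds that change at them are O8-C6, O8-C3, C2-C6 and C3-C2. At the transition state the labelled atoms bear 0.14 e more charge, signs aside, than at the reactant end of the path. In every 100 steps computed alike whose labelled atoms bear over 0.10 e more charge, signs aside, at the transition state, acetonitrile in the conductor-like model lowers the barrier in 64, raises it in 16 and leaves it about the same in 20: this step belongs to the 64 with the lower barrier; in SMD acetonitrile leaves this step's barrier about the same.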